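Take the structures as drawn before trusting anything else: `c1cc(c(Oc2c(cccn2)N([C:2]([O:1][C:4]([CH3:8])(C)C)=[O:6])c2sc(C#N)c(C(F)(F)F)n2)cc1)C(C)(C)C>>C[C:4](C)=[CH2:8].C(c1ccccc1Oc1ncccc1N(c1sc(c(n1)C(F)(F)F)C#N)[C:2]([OH:6])=[O:1])(C)(C)C`. C2 carries O1, O6 and a nitrogen. That nitrogen bears a pyridine ring with an aryl ether beside it, and a thiazole ring with a cyano group and a trifluoromethyl group. O1 is bonded to C4, a tertiary carbon with two methyl groups besides C8. H8 sits on C8, which is a methyl carbon. The drawing shows a loss of isobutene from a tert-butyl carbamate.

What must change? O6-H8 forms, while C4-O1 and C8-H8 break. C4-C8 becomes a double bond, O1-C2 becomes double, and C2-O6 becomes a single bond. The drawing alone gives neither the height of the barrier nor the place of H8.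

What would a reader of these structures expect? The forecaster reasoned that the two rings on the nitrogen would draw electrons away from it and that the carbamate would become a better leaving group. It reasoned that the barrier would lie below that of a simple alkyl carbamate. The forecaster judged that a less basic O6 would offset this only partly. The forecaster pictured a cation-like fragment with a strongly acidic C8 beside an anionic O6. It expected H8 to sit closer to C8 than to O6 at the saddle point.

Can any of this be tested? The lengths need a yardstick, and the calculation finds a C4-O1 length of 1.48 Å at the reactant end, a C8-H8 distance of 1.09 Å at the reactant end and an O6-H8 distance of 0.98 Å at the path's product end. The optimised structure of the saddle point has lengths of 1.47 Å for O6-H8 and 2.40 Å for C4-O1 and 1.23 Å for C8-H8 at the saddle point. The guess of 1.36 Å for O6-H8 lay 0.11 Å too short. The guess of 1.27 Å for C8-H8 was 0.04 Å too long.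

Lengths alone leave a doubt, so the bonds need a second measure. The bond orders are of Wiberg's kind, by GFN2-xTB. For the three bonds that form or break, the structure carries a bond order of 0.23 for O6-H8 at the saddle, a bond order of 0.56 for C8-H8 and a bond order of 0.09 for C4-O1. Around C2 and at C4 there stand a bond order of 1.35 for C2-O6, a bond order of 1.53 for O1-C2 and a bond order of 1.38 for C4-C8.

Two questions remain: how high, and where do the products lie? The source of both energies and geometries is a neural network potential, OrbMol v2. The potential aims to copy ωB97M-V/def2-TZVPD. Each electronic energy carries a correction from a small network trained on similar steps at the potential's target DFT level. Gas-phase electronic energy is meant, counted from the minimum on the reactant side. The climb comes out as a 39.1 kcal/mol barrier. The blind guess of 37.0 kcal/mol for the barrier was 2.1 kcal/mol too low. For the products, the step comes with a reaction energy of 14.8 kcal/mol, between the path's two minima, where the products lie together as one complex. One starting conformer stands behind the barrier. The electronic energies hold no zero-point energy, while a hydrogen moves in this step.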